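At the reactant end of the path, before any bond has started to change, there are two molecules: an azomethine ylide and an alkene. The reaction as drawn is `CC(=O)/[CH:5]=[N+:2](\C)[CH2-:1].C/[CH:4]=[CH:7]/C>>CC(=O)[C@@H:5]1[N:2](C)[CH2:1][C@@H:7](C)[C@@H:4]1C`.

In the ylide, N2 carries a formal positive charge and a methyl group. It is double-bonded to C5 and singly bonded to C1, a methylene end with a formal negative charge. C5 holds one hydrogen and a carbonyl group, which in turn bears a methyl group. In the alkene, C4 and C7 are joined by a double bond, and each of them holds one hydrogen and one methyl group.

As drawn, from left to right, this step is a 1,3-dipolar cycloaddition of an azomethine ylide to an alkene.

Two bonds must form, C5-C4 and C1-C7. Each joins an end of the ylide to an end of the alkene, so a ring closes. The product holds a ring of five atoms. Going round it, one meets C5, N2, C1, C7 and C4. C4-C7 drops to a single bond, and so does N2-C5. N2 keeps its methyl group and has lost its formal charge, C1 remains a methylene carbon, and C5 keeps its carbonyl group.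

Energies and bond orders come in from here on. Unless the sentence names something else, read every energy as electronic energy at B3LYP-D3(BJ)/def2-SVP in the gas phase and every barrier as measured from the complex of the two partners. The bond orders are of Wiberg's kind, in the IAO basis and the charges are IAO charges.

How far apart are C5 and C4, and C1 and C7, near the start, and what is the energy there? 1% of the way along the stretch of the path in which the bonds change, the electronic energy at B3LYP-D3(BJ)/def2-SVP in the gas phase lies 3.4 kcal/mol above the complex of the two partners; C5-C4 measures 2.82 Å (bond order 0.06), C1-C7 measures 2.73 Å (0.07).

Where does the transition state lie? The transition state comes at 38% of the stretch of the path in which the bonds change.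

How far have the two forming bonds changed at that point? At the transition state the two forming bonds stand, on average, at 31% of their change in bond order; under 40% counts as early and over 60% as late, so it is early; the per cent of the stretch measures something else, the place on the way. In the transition state, the carbonyl group on C5 is s-cis to the reacting N2-C5 double bond. The path has a single stage.

How high does the transition state stand over the complex of the two partners? The calculation finds a barrier that comes to 9.4 kcal/mol in electronic energy above the complex of the two partners at B3LYP-D3(BJ)/def2-SVP in the gas phase. Beside it stands a barrier that comes to 11.9 kcal/mol in electronic energy above the complex of the two partners at ωB97M-V/def2-TZVP//B3LYP-D3(BJ)/def2-SVP in the gas phase.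

The atoms to look at next are again C5 with C4 and C1 with C7. 49% of the way along the stretch of the path in which the bonds change, the electronic energy at B3LYP-D3(BJ)/def2-SVP in the gas phase lies 8.1 kcal/mol above the complex of the two partners; C5-C4 measures 2.39 Å (bond order 0.36), C1-C7 measures 2.07 Å (0.54). From the point at 49% of that stretch the energy has 45.3 kcal/mol yet to fall to the minimum at the product end of the path. The step has a -37.2 kcal/mol reaction energy in electronic energy between the minima at the two ends of the path at B3LYP-D3(BJ)/def2-SVP in the gas phase. This step's reaction energy is better taken from ωB97M-V/def2-TZVP, which on the same geometries gives -46.4 kcal/mol.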